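The bonds that have to be made and broken can be read from the labelled reaction `C[Si:9](C)(C)[CH2:3][C:1](c1ccncc1)=[O:5]>>C[Si:9](C)(C)[O:5][C:1](c1ccncc1)=[CH2:3]`. As drawn, from left to right, this step is a 1,3-shift of a silyl group from carbon to oxygen. Si9-O5 forms and Si9-C3 breaks. In the same step C3-C1 rises to a double bond and C1-O5 drops to a single bond. The reactant is a ketone with a silicon atom on the carbon next to the carbonyl group. C1 is the carbonyl carbon: it is joined to O5 by a double bond, to the methylene carbon C3 by a single bond, and to a pyridine ring by a single bond. That ring has six atoms, five carbons and one nitrogen, and C1 is attached at the ring carbon para to the nitrogen. The ring carries no other substituent, and none of its bonds appears among those that change. C3 bears two hydrogens and is bonded to both C1 and Si9. Si9 has four carbon neighbours: C3 and three methyl groups, which make up the trimethylsilyl group and stay on silicon throughout. O5 is bonded to C1 alone in the reactant. Along the reacting chain the sequence of atoms is Si9, C3, C1, O5, so the silicon and the oxygen have two atoms between them. Neither structure carries a formal charge, and the two are isomers. The product is a silyl enol ether: O5 now bears the trimethylsilyl group, and C3 is a terminal methylene carrying its two hydrogens, while C1 keeps the pyridine ring. Barriers from the reactant at its lowest located minimum, in electronic energy, in the gas phase, on geometries optimised at B3LYP-D3(BJ)/def2-SVP. This step's barrier reads 31.2 kcal/mol at M06-2X/def2-TZVP and 30.6 kcal/mol at ωB97M-V/def2-TZVP, a move by -0.6 kcal/mol. For that change the class's median is -0.6 kcal/mol over 118 steps computed alike; eight of ten lie between -0.9 kcal/mol and -0.4 kcal/mol; this step lies inside that span. In eight of ten or more of these steps the class's median, added to the barrier at M06-2X/def2-TZVP, gave the barrier at ωB97M-V/def2-TZVP to within 0.3 kcal/mol: on a next step of the class computed alike allow for that much. For this step too the sum came within the allowance: 30.6 kcal/mol, 0.0 kcal/mol from its barrier at ωB97M-V/def2-TZVP; taken as it is, the barrier at M06-2X/def2-TZVP misses that at ωB97M-V/def2-TZVP by 0.6 kcal/mol; this step is itself among the 118 steps counted.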